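Student: How does the six-membered ring in `O=C1NC=C(O)CN1` contract to a five-membered one, and how high is the climb?

Start with what is drawn. In `O=C1N[CH:6]=[C:1]([OH:7])[CH2:2]N1` the reacting atoms are three neighbouring ring carbons. C1 carries the hydroxyl oxygen O7 and is drawn with a double bond to C6. C6 bears one hydrogen and is joined to a urea nitrogen. C2 is a methylene group, joined to C1 on one side and to the other urea nitrogen on the other. In the product `[H]/[O+:7]=[C-:1]\[CH:6]1NC(=O)N[CH2:2]1` the methylene carbon has changed partners: C2-C6 forms and C2-C1 breaks. C6 then sits in a five-membered ring between a nitrogen and C2, and C1 stands outside the ring, still attached to C6 and O7, drawn with a formal negative charge next to a formally positive O7. The hydroxyl hydrogen stays on O7. At the transition state the reacting atoms C1, C2 and C6 form a ring of three atoms.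

A forecaster who saw only the structures thought about it as follows. The forecaster reasoned that the nitrogen on C6 and the hydroxyl group on C1 both stabilise the double bond of the reactant. It reasoned that the product gives this up for a divalent carbon, so the product should lie well above the reactant. From that the forecaster concluded that the transition state would look like the product, a late one. The forecaster pictured the methylene carbon bridging the two carbons on its way across, so the two bonds should change together and the path should run in one stage. For the barrier it expected a very large cost, that of a carbon-carbon single bond eased by whatever the new bond would give back.

Now walk the path. Two conventions come with it: what follows is electronic energy at B3LYP-D3(BJ)/def2-SVP in the gas phase wherever nothing else is named, with each barrier counted from the minimum at the reactant end of the path, and the bond orders are of Wiberg's kind, in the IAO basis.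

Look at the triangle on the way up, at how C2 stands between its old and its new partner: 26% into the stretch of the path in which the bonds change, the electronic energy at B3LYP-D3(BJ)/def2-SVP in the gas phase stands at 69.7 kcal/mol above the minimum at the reactant end of the path; C2-C6 is 2.13 Å long (bond order 0.16), C2-C1 is 1.79 Å long (0.76).

What stands at the top? The calculation finds an 85.0 kcal/mol barrier in electronic energy above the minimum at the reactant end of the path at B3LYP-D3(BJ)/def2-SVP in the gas phase. A second level on the same geometries yields an 80.6 kcal/mol barrier in electronic energy above the minimum at the reactant end of the path at ωB97M-V/def2-TZVP//B3LYP-D3(BJ)/def2-SVP in the gas phase. On the height, the blind forecast of 68.0 kcal/mol for the barrier in electronic energy above the minimum at the reactant end of the path at B3LYP-D3(BJ)/def2-SVP in the gas phase came out 17.0 kcal/mol too low.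

Where on the path is this summit? The transition state lies at 50% of the stretch of the path in which the bonds change. The blind forecast that the transition state would be late does not hold: judged by how far the bond changes have come, the transition state is central.

Beyond the summit, look at the same two distances again: 76% into the stretch of the path in which the bonds change, the electronic energy at B3LYP-D3(BJ)/def2-SVP in the gas phase stands at 72.4 kcal/mol above the minimum at the reactant end of the path; C2-C6 is 1.74 Å long (bond order 0.79), C2-C1 is 2.09 Å long (0.18).

Is there any pause on the way? As to the form of the path, the blind forecast that the path would run in one stage holds: along the path the bonds change in one stage.

That leaves the sequence of the two bonds. C2-C1 reaches half of its change at 45% of the stretch of the path in which the bonds change, and C2-C6 reaches half of its change at 50% of that stretch. The blind forecast that the two bonds would change together along the path is left without a verdict here.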